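Take a look at the reaction on the board: `COC(OC)/[C:9](=[N:3]\C)[N:5]=[N+:7]=[N-:4]>>COC(OC)[c:9]1[n:3](C)[n:4][n:7][n:5]1`. What sits on the reacting atoms? C9 carries a dimethoxymethyl group, a single carbon bearing two methoxy groups and one hydrogen. C9 also has a double bond to N3, and N3 carries a methyl group. The remaining bond at C9 is a single bond to N5, the nitrogen of an azide chain attached to carbon. That chain runs on through N7, which bears the formal plus charge, to N4, which bears the formal minus charge.

Now count along the atoms, starting at N3. You pass C9, N5 and N7 and arrive at N4, and that makes five atoms in a row. What does the right-hand side show? It shows a ring of five atoms, four of them nitrogen and one of them carbon: a tetrazole. Which bond closes that ring? N3-N4 forms, and it is the one new bond of the step as drawn. Nothing breaks as drawn. What happens at C9? N3-C9 drops to a single bond, and C9-N5 rises to a double bond. One bond further along, N5-N7 drops to a single bond. The methyl group stays on N3, now a ring nitrogen, and the dimethoxymethyl group stays on C9. The formal charges of the azide are gone from the drawn product. You start with one molecule and you end with one molecule, and no atom is lost on the way.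

So what does this closure cost?

No structure was relaxed in a solvent: each number there rests on single points at the gas-phase geometries and is set against the gas phase; energies are electronic, at B3LYP-D3(BJ)/def2-SVP, the barrier counted from the minimum at the reactant end of the path; 0.5 kcal/mol or less counts as about the same. For this closure the calculation finds a barrier of 12.6 kcal/mol in the gas phase. N4 is the end of the azide chain that bonds to N3 in the product. For acetonitrile, the conductor-like model lowers the barrier by 0.8 kcal/mol; SMD lowers it by 1.3 kcal/mol. For toluene, the conductor-like model lowers the barrier by 0.4 kcal/mol; SMD lowers it by 0.9 kcal/mol: the first counts as about the same as in the gas phase. N7 stands between N4 and N5 on both sides of the arrow. Acetonitrile and toluene leave the barrier about where the other does, 0.4 kcal/mol apart, both in the conductor-like model. The charges are IAO charges. The labelled atoms are C9, N3 with its methyl group, and the azide nitrogens N5, N7 and N4, and at them N3-N4 forms, N3-C9 and N5-N7 drop to single bonds and C9-N5 rises to a double bond. At the transition state the labelled atoms bear 0.23 e less charge, signs aside, than at the reactant end of the path. In every 100 steps computed alike whose labelled atoms bear over 0.10 e less charge, signs aside, at the transition state, acetonitrile in the conductor-like model lowers the barrier in 31, raises it in 33 and leaves it about the same in 36: this step belongs to the 31 with the lower barrier; in SMD acetonitrile lowers this step's barrier.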